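Start with what is certain, the drawing. `C[C@H:3](c1cccc(C#N)c1)/[CH:5]=[CH:1]\[CH:7]=[CH2:8]` has a saturated carbon, C3, that bears H3, a methyl group and a phenyl ring with a cyano group in the meta position. Next to C3 stands C5, the start of a chain C5, C1, C7, C8 with double bonds at C5-C1 and C7-C8, and the chain ends in the methylene carbon C8. C3 and C7 stand cis across C5-C1.

What has to change? The step is drawn for the ZZ-alkenes path as `C[C@H:3](c1cccc(C#N)c1)/[CH:5]=[CH:1]\[CH:7]=[CH2:8]>>C/[C:3](c1cccc(C#N)c1)=[CH:5]/[CH:1]=[CH:7]\[CH3:8]` and for the EZ-alkenes path as `C[C@@H:3](c1cccc(C#N)c1)/[CH:5]=[CH:1]\[CH:7]=[CH2:8]>>C/[C:3](c1cccc(C#N)c1)=[CH:5]\[CH:1]=[CH:7]/[CH3:8]`. The reactants in these drawings are mirror images, and either enantiomer can take either path. On each path H3-C3 breaks and H3-C8 forms, leaving a methyl group at C8. C3-C5 rises to a double bond and C1-C7 rises to a double bond. C5-C1 drops to a single bond and C7-C8 drops to a single bond.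

If the bonds are identical, what separates the paths? The products do. `[CH3:8]/[CH:7]=[CH:1]\[CH:5]=[C:3](\C)c1cccc(C#N)c1`, the ZZ-alkenes product, has the phenyl ring cis to C1 across C3-C5, and `[CH3:8]/[CH:7]=[CH:1]\[CH:5]=[C:3](/C)c1cccc(C#N)c1`, the EZ-alkenes product, has the methyl group cis to C1 there. C5 and C8 stand cis across C1-C7 in both.

What might the structures alone lead one to think? The forecaster reasoned, mistakenly, that the group on the inner side at C3 would press against the hydrogen on C1, which in the cyclic transition state of such a shift points outward, away from that group. It thought that a phenyl ring would sit worse in that slot than a methyl group. It reasoned that a ring forced inside could also lose part of its conjugation with the forming double bond. The forecaster argued that a ring on the outer side could stay roughly coplanar with that bond. The forecaster expected that the EZ-alkenes path would have the lower barrier.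

The level is ωB97M-V/def2-TZVP//B3LYP-D3(BJ)/def2-SVP in the gas phase, the energies are given in electronic energy and a barrier is counted from the reactant at its lowest located minimum, unless something else is named. The blind forecast that the EZ-alkenes path would have the lower barrier does not hold: the barrier in electronic energy above the reactant at its lowest located minimum at ωB97M-V/def2-TZVP//B3LYP-D3(BJ)/def2-SVP in the gas phase on the ZZ-alkenes path, 38.0 kcal/mol, and that on the EZ-alkenes path, 37.1 kcal/mol, are about the same.

A sceptic wants the gap itself in plain view. The barrier in electronic energy above the reactant at its lowest located minimum at ωB97M-V/def2-TZVP//B3LYP-D3(BJ)/def2-SVP in the gas phase of the EZ-alkenes path and that of the ZZ-alkenes path lie 0.9 kcal/mol apart, which counts as about the same. Does that gap separate the two paths? The EZ-alkenes path and the ZZ-alkenes path lie too close to name a winner.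

Can the transition states themselves tell the paths apart? For that, the measures have to be defined. Bond orders are Wiberg bond orders in the IAO basis and charges are IAO charges, at B3LYP-D3(BJ)/def2-SVP. How far has H3 travelled between C3 and C8 on each path? H3-C3 and H3-C8 are about equally far along at the ZZ-alkenes transition state, and at the EZ-alkenes transition state, H3-C3 and H3-C8 are about equally far along. Where on the path do the two saddle points stand? The transition state is central in both paths. What of the bond orders and charges around the moving hydrogen? The two paths are about the same in the share of its change in bond order that H3-C8 has made, the share of its change in bond order that H3-C3 has made, the charge on H3, the charge on C3 and the charge on C8, all at the transition state.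

The products differ in their drawn geometry, which raises the question of what each step releases overall. The first step has a reaction energy of -4.7 kcal/mol in electronic energy between the reactant and the product, each at its lowest located minimum at ωB97M-V/def2-TZVP//B3LYP-D3(BJ)/def2-SVP in the gas phase on the ZZ-alkenes path. Its rival has a reaction energy of -4.6 kcal/mol in electronic energy between the reactant and the product, each at its lowest located minimum at ωB97M-V/def2-TZVP//B3LYP-D3(BJ)/def2-SVP in the gas phase on the EZ-alkenes path. Set side by side, the reaction energy in electronic energy between the reactant and the product, each at its lowest located minimum at ωB97M-V/def2-TZVP//B3LYP-D3(BJ)/def2-SVP in the gas phase on the ZZ-alkenes path, -4.7 kcal/mol, and that on the EZ-alkenes path, -4.6 kcal/mol, are about the same.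

One check remains: what do the barriers look like at the level of the geometries? The barrier in electronic energy above the reactant at its lowest located minimum at B3LYP-D3(BJ)/def2-SVP in the gas phase on the ZZ-alkenes path, 33.5 kcal/mol, and that on the EZ-alkenes path, 32.7 kcal/mol, are about the same.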